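Begin with me at the reactant end of the path, before any bond has started to change. What do you have there? Two partners, and you read each of them atom by atom. One is `[Cl:1][C:7][Cl:9]`, dichlorocarbene, and the other is `COC(OC)[C:3]#[CH:4]`, the dimethyl acetal of a terminal alkyne. Now put them on one line: `[Cl:1][C:7][Cl:9].COC(OC)[C:3]#[CH:4]>>COC(OC)[C:3]1=[CH:4][C@:7]1([Cl:1])[Cl:9]`. The step drawn here, read from left to right, is an addition of a singlet carbene to an alkyne (a cyclopropene forms).

What do you see at the reacting atoms? Take C7. It is bonded to two atoms, Cl1 and Cl9, and to nothing else: it carries no hydrogen and no carbon. Now take the alkyne. Its two carbons, C3 and C4, are joined by a triple bond, and they are not alike. C4 stands at the end of the chain and carries one hydrogen. C3 carries no hydrogen; its substituent is a carbon that bears one hydrogen and two methoxy groups. Where are the oxygens, then? Each is bonded to that acetal carbon, next to C3, and neither is bonded to a reacting atom.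

Which bonds must change on the way to the right-hand side? Look at the product, `COC(OC)[C:3]1=[CH:4][C:7]1([Cl:1])[Cl:9]`. C7 is now bonded to both C3 and C4, so a ring of three atoms closes: C3, C4 and C7. That gives you two new bonds: C7-C4 forms and C7-C3 forms. Both have C7 as one of their ends. In the same step C4-C3, a triple bond on the left, drops to a double bond, and that double bond lies in the ring. Does any atom leave? None does: every atom on the left is found again on the right. And what does each reacting atom carry in the end? C7 now has four bonds, to Cl1, Cl9, C3 and C4. The product carries two chlorines on C7, one hydrogen on C4 and the acetal carbon, with its two methoxy groups, on C3.

Counted from the complex of the two partners, the energies are electronic, at B3LYP-D3(BJ)/def2-SVP in the gas phase; how far a bond has come is measured by the share made of its change in Wiberg bond order from end to end of the path. The step has a barrier of 2.5 kcal/mol and a reaction energy of -65.3 kcal/mol. The saddle point has C7-C4 at 2.21 Å (bond order 0.26) and C7-C3 at 2.65 Å (bond order 0.21). There the two forming bonds have come 22% of their way on the mean; in its class, 45 steps computed alike, the median is 26% and eight of ten lie between 18% and 31%: this step lies inside that span. Cut in two at their median reaction energy, -66.8 kcal/mol, these steps part so: the more downhill half has its saddle points at a median of 26%, the other half at 24%: 2 points apart, the more downhill half the further along, but step by step the tie runs the other way (a correlation of +0.56 between reaction energy and progress): in this class the two halves do not part clearly; this step is of the less downhill half. Its class beside two others computed alike, in the order of their median reaction energies; each gives that median and the median of how far the bonds have come at the saddle points: this step's own class, 45 steps: -66.8 kcal/mol, 26%; 434 steps of the kind a 1,3-dipolar cycloaddition of an azide to an alkene: -21.0 kcal/mol, 35%; 74 steps of the kind a loss of dinitrogen from a 2,5-disubstituted tetrazole to a nitrile imine: +20.4 kcal/mol, 68%. Eight of ten or more of the steps of this step's class keep within 8 points of its median; allow for as much on a next step of the class.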